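Let us read the board: `CC(C)(C)[C:6]1=[CH:9]C[CH:7]=[CH:4]1.FC(F)[CH:5]=[O:8]>>CC(C)(C)[C:6]1=[CH:4][C@H:7]2C[C@@H:9]1[C@@H:5](C(F)F)[O:8]2`. The tert-butyl group sits on C6, an inner carbon of the diene, and C6 is bonded to C9. C9 is one end of the diene and C7 is the other, and a methylene link joins them, closing a ring of five atoms. In the second molecule the difluoromethyl group sits on C5, the aldehyde carbon, which is doubly bonded to O8.

As drawn, from left to right, this step is a hetero-Diels-Alder reaction of a diene with a heterodienophile.

Two bonds form, C9-C5 and C7-O8. C5-O8 drops to a single bond. C9-C6 and C4-C7 each drop to a single bond, and C6-C4 rises to a double bond. At the transition state the reacting atoms form a ring of six atoms, on the endo path.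

How high is the climb, and how far down does the path end? We take a blind forecast made from the structures alone. The forecaster reasoned that a carbonyl partner should react less readily than an alkene because a strong carbon-oxygen double bond would be given up. It reasoned that the five-membered ring would already be locked in the reactive geometry. The forecaster expected the fluorines to help. The forecaster judged that two new sigma bonds would repay the two pi bonds lost. It expected the energy released to be less than with an all-carbon partner.

Now we need a convention for our numbers. The setting, unless another is named: electronic energy, ωB97M-V/def2-TZVP//B3LYP-D3(BJ)/def2-SVP, the gas phase, with a barrier measured from the separated molecules.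

For our step the calculation finds a barrier that comes to 13.2 kcal/mol in electronic energy above the separated molecules at ωB97M-V/def2-TZVP//B3LYP-D3(BJ)/def2-SVP in the gas phase. The blind forecast of 22.0 kcal/mol for the barrier in electronic energy above the separated molecules at ωB97M-V/def2-TZVP//B3LYP-D3(BJ)/def2-SVP in the gas phase lies 8.8 kcal/mol over the calculated value.

But where do we start counting? The two molecules can settle into a complex, and that gives us a second zero. Our second count gives a barrier that comes to 17.7 kcal/mol in electronic energy above the complex of the two partners at ωB97M-V/def2-TZVP//B3LYP-D3(BJ)/def2-SVP in the gas phase.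

We can compare the two zeros on the level of the geometries as well. Counted from the complex of the two partners the barrier in electronic energy at B3LYP-D3(BJ)/def2-SVP in the gas phase is 7.7 kcal/mol higher than counted from the separated molecules. The depth of the complex is no sharp number here: in a double-zeta basis close partners borrow each other's basis functions, and that lowers both the complex and the transition state by a few kcal/mol against the separated molecules.

Let us now keep the geometries fixed and change only the method of the energy. Side by side, the barrier in electronic energy above the separated molecules in the gas phase, always with the saddle point and the minima on both sides as optimised at B3LYP-D3(BJ)/def2-SVP, comes to 8.0 kcal/mol at B3LYP-D3(BJ)/def2-SVP, 14.0 kcal/mol at M06-2X/def2-TZVP, 9.7 kcal/mol at PBE0-D3(BJ)/def2-TZVP, 10.7 kcal/mol at ωB97X-D/def2-SVP and 13.2 kcal/mol at ωB97M-V/def2-TZVP. We can take the shifts one at a time. From B3LYP-D3(BJ)/def2-SVP to ωB97X-D/def2-SVP//B3LYP-D3(BJ)/def2-SVP the barrier, counted from the separated molecules, rises by 2.7 kcal/mol; both barriers are in electronic energy in the gas phase. Next to it, from B3LYP-D3(BJ)/def2-SVP to PBE0-D3(BJ)/def2-TZVP//B3LYP-D3(BJ)/def2-SVP the barrier, counted from the separated molecules, rises by 1.7 kcal/mol; both barriers are in electronic energy in the gas phase. Finally, from B3LYP-D3(BJ)/def2-SVP to M06-2X/def2-TZVP//B3LYP-D3(BJ)/def2-SVP the barrier, counted from the separated molecules, rises by 6.0 kcal/mol; both barriers are in electronic energy in the gas phase.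

That leaves us with where the step leads. The path ends with a reaction energy of -15.0 kcal/mol in electronic energy between the minima at the two ends of the path at ωB97M-V/def2-TZVP//B3LYP-D3(BJ)/def2-SVP in the gas phase. Beside it stands a reaction energy of -11.0 kcal/mol in electronic energy between the minima at the two ends of the path at B3LYP-D3(BJ)/def2-SVP in the gas phase. We also have a reaction energy of -19.6 kcal/mol in electronic energy between the separate, relaxed molecules of the two sides at ωB97M-V/def2-TZVP//B3LYP-D3(BJ)/def2-SVP in the gas phase. For the energy of the whole change, the blind forecast of -14.0 kcal/mol for the reaction energy in electronic energy between the separate, relaxed molecules of the two sides at ωB97M-V/def2-TZVP//B3LYP-D3(BJ)/def2-SVP in the gas phase lies 5.6 kcal/mol over the calculated value.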